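`C[c:4]1[cH:8][cH:3]c(=O)o[cH:7]1.CN(C)C(=O)[C:6]#[CH:1]`

C3-C1 and C7-C6 are the two bonds to be made in `C[c:4]1[cH:8][cH:3]c(=O)o[cH:7]1.CN(C)C(=O)[C:6]#[CH:1]>>CN(C)C(=O)[C:6]1=[CH:1][C@@H:3]2C(=O)O[C@H:7]1[C:4](C)=[CH:8]2`. As drawn, from left to right, this step is a Diels-Alder reaction of a 2-pyrone with an alkyne.

The pyrone `C[c:4]1[cH:8][cH:3]c(=O)o[cH:7]1` is a six-membered ring of five carbons and one oxygen, with a carbonyl carbon beside the ring oxygen. Going round from that carbonyl carbon, the ring runs through C3, C8, C4 and C7 and back to the ring oxygen. C3, C8 and C7 each carry one hydrogen, and C4 carries a methyl group. The two pyrone atoms that take new bonds sit at opposite ends of this run: C3 is attached to the carbonyl carbon and C7 to the ring oxygen. The alkyne `[CH:1]#[C:6]C(=O)N(C)C` is a terminal one: C1 carries a hydrogen, and C6 carries the dimethylamide group through its carbonyl carbon. The pairing joins the hydrogen-bearing end of the alkyne to C3 and the amide-bearing end to C7.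

Inside the pyrone ring, C3-C8 and C4-C7 each drop to a single bond, and C8-C4 rises to a double bond. In the alkyne, C1-C6 goes from a triple bond to a double bond.

The product `C[C:4]1=[CH:8][C@@H:3]2[CH:1]=[C:6](C(=O)N(C)C)[C@H:7]1OC2=O` is a bridged bicycle. C3 and C7 are its bridgeheads, each bearing a hydrogen and a new carbon neighbour. Three two-atom bridges run between them: C1-C6 with the dimethylamide group on C6, C8-C4 with the methyl group on C4, and the lactone. C3, C1, C6, C7, C4 and C8 make up the new six-membered carbocycle.

Electronic energies in the gas phase, barriers from the separated molecules; both levels on geometries from B3LYP-D3(BJ)/def2-SVP. Between B3LYP-D3(BJ)/def2-SVP and B3LYP-D3(BJ)/def2-TZVP this step's barrier moves by +3.8 kcal/mol: from 12.6 kcal/mol to 16.4 kcal/mol. Among the 30 steps of its class computed alike the median move is +3.6 kcal/mol; between +3.1 kcal/mol and +4.8 kcal/mol lie eight of ten: this step lies inside that span. In eight of ten or more of these steps the class's median, added to the barrier at B3LYP-D3(BJ)/def2-SVP, gave the barrier at B3LYP-D3(BJ)/def2-TZVP to within 1.2 kcal/mol: on a next step of the class computed alike allow for that much. For this step the sum is 16.2 kcal/mol and the barrier at B3LYP-D3(BJ)/def2-TZVP 16.4 kcal/mol: 0.2 kcal/mol apart, within the allowance; with nothing added the two barriers lie 3.8 kcal/mol apart; this step is one of the 30 steps counted.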